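In the azide `[N-:9]=[N+:3]=[N:7]c1ccc(Cl)cc1` the nitrogen N7 carries the para-chlorophenyl ring, N3 is the central atom with the formal positive charge, and N9 is the free terminus with the formal negative charge. In the alkene `[CH2:6]=[CH:2]C(N)=O` the carbon C2 carries the primary amide group, while C6 is an unsubstituted methylene end. The product `NC(=O)[C@H:2]1[CH2:6][N:9]=[N:3][N:7]1c1ccc(Cl)cc1` contains a ring of five atoms in which N7 is joined to C2 and N9 to C6. Two bonds must therefore form, N7-C2 and N9-C6, and C2-C6 and N3-N7 each drop to a single bond. At the transition state the reacting atoms form a ring of five atoms, and the amide carbonyl group is s-trans to the reacting C2-C6 double bond.

The forecaster reasoned that both partners carry no strong activation, so it expected the barrier to stay near that of a generic addition of an azide to an alkene. The forecaster thought that the effects of the s-trans arrangement would nearly cancel. For the reaction energy the forecaster argued that two pi bonds are exchanged for two sigma bonds, which should release much energy, and it expected the new ring and the lost stabilisation of the azide to take some of it back.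

A convention comes before any number: energies are given in electronic energy at ωB97M-V/def2-TZVP//B3LYP-D3(BJ)/def2-SVP in the gas phase, unless something else is named, and a barrier is counted from the separated molecules. For the saddle point the calculation finds a barrier of 17.8 kcal/mol in electronic energy above the separated molecules at ωB97M-V/def2-TZVP//B3LYP-D3(BJ)/def2-SVP in the gas phase. On the height of the climb, the blind forecast of 20.0 kcal/mol for the barrier in electronic energy above the separated molecules at ωB97M-V/def2-TZVP//B3LYP-D3(BJ)/def2-SVP in the gas phase lies 2.2 kcal/mol over the calculated value. The product side shows a reaction energy in electronic energy between the separate, relaxed molecules of the two sides at ωB97M-V/def2-TZVP//B3LYP-D3(BJ)/def2-SVP in the gas phase that comes to -31.3 kcal/mol. The blind forecast of -30.0 kcal/mol for the reaction energy in electronic energy between the separate, relaxed molecules of the two sides at ωB97M-V/def2-TZVP//B3LYP-D3(BJ)/def2-SVP in the gas phase lies 1.3 kcal/mol over the calculated value and counts as a hit.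

The same saddle point carries other numbers once the kind of energy is changed. Zero-point energy is the vibrational energy that a molecule keeps even in its lowest vibrational state. With this term included, going from electronic energy to electronic energy with zero-point energy at B3LYP-D3(BJ)/def2-SVP in the gas phase raises the barrier, counted from the separated molecules, by 1.3 kcal/mol. One step on, going from electronic energy to enthalpy at B3LYP-D3(BJ)/def2-SVP in the gas phase moves the barrier, counted from the separated molecules, by 0.7 kcal/mol, which counts as about the same. The free energy is the next kind: going from electronic energy to free energy (harmonic, 1 atm) at B3LYP-D3(BJ)/def2-SVP in the gas phase raises the barrier, counted from the separated molecules, by 14.0 kcal/mol. With the low modes treated after Grimme and the standard state changed, the computed result is a barrier of 31.0 kcal/mol in free energy (low modes after Grimme, 1 M) above the separated molecules at ωB97M-V/def2-TZVP//B3LYP-D3(BJ)/def2-SVP in the gas phase.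

The starting point of the count is the remaining choice. The two partners can first form a complex, and from there the saddle point has a barrier of 21.4 kcal/mol in electronic energy above the complex of the two partners at ωB97M-V/def2-TZVP//B3LYP-D3(BJ)/def2-SVP in the gas phase. At the level of the geometry, counted from the complex of the two partners the barrier in electronic energy at B3LYP-D3(BJ)/def2-SVP in the gas phase is 5.5 kcal/mol higher than counted from the separated molecules. Keep basis-set superposition in mind: with a double-zeta basis, partners that sit close use each other's basis functions, so the complex and the saddle point both come out a few kcal/mol too low relative to the separated molecules.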